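`C[C:7]1=[C:6](c2cc(F)cc(F)c2)[CH2:3][CH:1]=[CH:8][CH2:10]1`

Look at one position today, C6, and at the groups tried there: 3,5-difluorophenyl, 3-nitrophenyl, 4-cyanophenyl, 4-nitrophenyl, trimethylsiloxy, 2-fluorophenyl, pentafluorophenyl, phenoxy, 4-fluorophenyl and 4-bromophenyl. That makes ten members, and everything else in the molecule stays put. Take the 3,5-difluorophenyl member as your model. Its reactant is `CC1=C(c2cc(F)cc(F)c2)CC=CC1`, and its step runs as `C[C:7]1=[C:6](c2cc(F)cc(F)c2)[CH2:3][CH:1]=[CH:8][CH2:10]1>>C[c:7]1[c:6](-c2cc(F)cc(F)c2)[cH:3][cH:1][cH:8][cH:10]1.[H][H]`.

What do all ten share? You have a six-membered carbon ring with two double bonds, one between C6 and C7, the other between C1 and C8. Between these double bonds lie two ring carbons, C3 and C10, each with two hydrogens. One hydrogen leaves each of them: H3 from C3, H10 from C10. Read the change off the drawing: H3-C3 breaks, C10-H10 breaks, and H3-H10 forms. Two bonds break, one forms, a hydrogen molecule departs, and the ring ends as a benzene ring.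

Where does the varied group sit? It sits on C6, a carbon of a double bond. C6 is bonded to C3 and to C7. C7 carries a methyl group and is bonded to C10. The group therefore stands directly beside one of the two carbons that give up a hydrogen.

Now sort the members by what you can see. Ask first which atom ties the group to C6. In eight members it is a carbon of a benzene ring. In two it is an oxygen: trimethylsiloxy, `CC1=C(O[Si](C)(C)C)CC=CC1`, and phenoxy, `CC1=C(Oc2ccccc2)CC=CC1`. Among the eight, look at the place of the ring substituents. The 2-fluorophenyl member has a fluorine ortho to the link. The 3-nitrophenyl and 3,5-difluorophenyl members have theirs meta. The 4-cyanophenyl, 4-nitrophenyl, 4-fluorophenyl and 4-bromophenyl members have theirs para. The pentafluorophenyl member has fluorine on every free position.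

What is open, then? How high is the barrier for each group? Do the two oxygen links stand apart from the eight? What else changes from member to member along with the barrier?

One convention covers the energies that come: barriers are counted from the reactant at its lowest located minimum; unless something else is named they are given in electronic energy, in the gas phase, at ωB97M-V/def2-TZVP//B3LYP-D3(BJ)/def2-SVP. Begin with the meta pair. The barrier in electronic energy above the reactant at its lowest located minimum at ωB97M-V/def2-TZVP//B3LYP-D3(BJ)/def2-SVP in the gas phase for the 3,5-difluorophenyl member, 49.2 kcal/mol, and that for the 3-nitrophenyl member, 49.3 kcal/mol, are about the same. Turn to the para halogens. The barrier in electronic energy above the reactant at its lowest located minimum at ωB97M-V/def2-TZVP//B3LYP-D3(BJ)/def2-SVP in the gas phase for the 4-fluorophenyl member, 49.3 kcal/mol, and that for the 4-bromophenyl member, 49.2 kcal/mol, are about the same. The other two para groups come next. The barrier in electronic energy above the reactant at its lowest located minimum at ωB97M-V/def2-TZVP//B3LYP-D3(BJ)/def2-SVP in the gas phase for the 4-cyanophenyl member, 49.7 kcal/mol, and that for the 4-nitrophenyl member, 49.8 kcal/mol, are about the same. Then take the two rings with a fluorine ortho to the link. The barrier in electronic energy above the reactant at its lowest located minimum at ωB97M-V/def2-TZVP//B3LYP-D3(BJ)/def2-SVP in the gas phase for the 2-fluorophenyl member, 49.7 kcal/mol, and that for the pentafluorophenyl member, 50.1 kcal/mol, are about the same. Now to the oxygen links. The calculation gives a 51.1 kcal/mol barrier in electronic energy above the reactant at its lowest located minimum at ωB97M-V/def2-TZVP//B3LYP-D3(BJ)/def2-SVP in the gas phase for the trimethylsiloxy member. Then comes phenoxy: the highest barrier in electronic energy above the reactant at its lowest located minimum at ωB97M-V/def2-TZVP//B3LYP-D3(BJ)/def2-SVP in the gas phase in the series is 52.2 kcal/mol, for the phenoxy member. Across all ten members you have a range of 3.0 kcal/mol between the lowest and the highest value of the barrier in electronic energy above the reactant at its lowest located minimum at ωB97M-V/def2-TZVP//B3LYP-D3(BJ)/def2-SVP in the gas phase in the series.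

Which other quantity should you look at? Take the reaction energy, and start again with the oxygen links. Here you find a reaction energy for the trimethylsiloxy member of 2.0 kcal/mol in electronic energy between the separate, relaxed molecules of the two sides at ωB97M-V/def2-TZVP//B3LYP-D3(BJ)/def2-SVP in the gas phase. Beside it stands a reaction energy for the phenoxy member of 3.2 kcal/mol in electronic energy between the separate, relaxed molecules of the two sides at ωB97M-V/def2-TZVP//B3LYP-D3(BJ)/def2-SVP in the gas phase. Among the carbon links, take three samples. One is a reaction energy for the pentafluorophenyl member of 2.6 kcal/mol in electronic energy between the separate, relaxed molecules of the two sides at ωB97M-V/def2-TZVP//B3LYP-D3(BJ)/def2-SVP in the gas phase. Another is a reaction energy for the 3,5-difluorophenyl member of 1.8 kcal/mol in electronic energy between the separate, relaxed molecules of the two sides at ωB97M-V/def2-TZVP//B3LYP-D3(BJ)/def2-SVP in the gas phase. The third is a reaction energy for the 4-bromophenyl member of 1.6 kcal/mol in electronic energy between the separate, relaxed molecules of the two sides at ωB97M-V/def2-TZVP//B3LYP-D3(BJ)/def2-SVP in the gas phase.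

Now leave the two ends of the step and go to the saddle point between them. Here a convention enters: the bond orders are of Wiberg's kind, in the IAO basis, at B3LYP-D3(BJ)/def2-SVP. Where on the path does the saddle point stand? The transition state is central in all ten members. What about the single bonds inside it? Go back to your model. H3-H10 has made 43% of its change in bond order at the transition state of the 3,5-difluorophenyl member. H3-C3 has made 50% of its change in bond order, and C10-H10 has made 51% of its change in bond order. Do its two breaking bonds differ? At the transition state of the 3,5-difluorophenyl member, C10-H10 and H3-C3 are about equally far along.

Put phenoxy beside it. H3-C3 has made 50% of its change in bond order at the transition state of the phenoxy member, and C10-H10 has made 50% of its change in bond order. At the transition state of the phenoxy member, H3-C3 and C10-H10 are about equally far along. What do the three bonds come to per member? On average the three forming and breaking bonds stand at 48% of their change in bond order at the transition state of the phenoxy member. For the other oxygen link, on average the three forming and breaking bonds stand at 47% of their change in bond order at the transition state of the trimethylsiloxy member. For a para group on a ring, on average the three forming and breaking bonds stand at 49% of their change in bond order at the transition state of the 4-nitrophenyl member.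

Last, how close are the two departing hydrogens at the saddle point? The optimised structures have an H3-H10 distance of 1.04 Å at the transition state of the phenoxy member. For the 4-nitrophenyl group you read an H3-H10 distance of 1.02 Å at the transition state of the 4-nitrophenyl member.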